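In `Clc1ccccc1[C:4]#[N+:6][S-:5].C[C:1]#[C:7]Br>>C[c:1]1[c:4](-c2ccccc2Cl)[n:6][s:5][c:7]1Br`, two bonds have to be made, C4-C1 and S5-C7, and two triple bonds, C4-N6 and C1-C7, become double bonds in the product ring as written with alternating bonds.

As drawn, from left to right, this step is a 1,3-dipolar cycloaddition of a nitrile sulfide to an alkyne.

Which atoms does the nitrile sulfide bring? In `Clc1ccccc1[C:4]#[N+:6][S-:5]` a chain of three atoms runs C4, N6, S5. C4 is bonded to a benzene ring and, by a triple bond, to N6. N6 carries a formal plus charge and is joined by a single bond to S5, which carries a formal minus charge. The benzene ring bears a chlorine atom on the carbon next to the one bonded to C4. The two ends of the chain, C4 and S5, are the atoms that take up the new bonds, and N6 stands between them.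

Which atoms does the alkyne bring? In `C[C:1]#[C:7]Br` C1 and C7 are joined by a triple bond. C1 bears a methyl group and C7 a bromine atom, and neither carbon bears hydrogen.

Which end meets which? The labels pair C4 with C1 and S5 with C7: the carbon bearing the chlorophenyl ring meets the carbon bearing the methyl group, and sulfur meets the carbon bearing bromine.

What is new in `C[c:1]1[c:4](-c2ccccc2Cl)[n:6][s:5][c:7]1Br`? A five-membered ring has closed, an isothiazole, running C1, C4, N6, S5, C7 and back to C1. Sulfur now has N6 and C7 as its two neighbours, and the formal charges on N6 and S5 are gone.

In this class two molecules meet at the saddle point; level, geometries and harmonic frequencies: B3LYP-D3(BJ)/def2-SVP; ideal gases, 298.15 K, 1 atm each; barriers count from the separated molecules.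

From electronic to Gibbs free energy a barrier adds three changes: zero-point energy, thermal enthalpy, and entropy times minus the temperature.

The barrier goes from 10.0 kcal/mol in electronic energy to 22.3 kcal/mol in free energy: by +12.3 kcal/mol.

Two molecules become one unit at the saddle point, so free motion turns into vibration: the entropy term alone comes to +11.9 kcal/mol.

Four in five of 337 counted reactions of the class show a correction from +10.6 kcal/mol to +13.8 kcal/mol, median +12.0 kcal/mol; here it lies inside that range.

Among these reactions a correction of +12.0 kcal/mol brought the electronic barrier to the one in free energy, within a margin of 1.8 kcal/mol, in at least four cases in five.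

This reaction's own sum, 22.0 kcal/mol, misses the computed 22.3 kcal/mol by 0.3 kcal/mol: inside the margin.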